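`CCO[c:6]1nc[cH:2][n:1][n:3]1.c1coc([C:7]#[CH:9])c1`

An ethoxy group sits on C6 of the triazine in `CCO[c:6]1nc[cH:2][n:1][n:3]1.c1coc([C:7]#[CH:9])c1>>CCO[c:6]1nc[cH:2][c:7](-c2ccco2)[cH:9]1.[N:1]#[N:3]`, and a furan ring sits on C7 of the alkyne. The step drawn here, read from left to right, is a Diels-Alder reaction of a triazine or pyridazine with an alkyne in which dinitrogen leaves in the same kinetic step. From the saddle point the path followed at this level leads down to the aromatic ring and dinitrogen and passes the bicyclic adduct's geometry without stopping at a minimum. The triazine is a six-membered ring with three nitrogen atoms: N1 and N3, bonded to each other, and a third, unlabelled nitrogen. C6 lies between N3 and that third nitrogen, and the oxygen of the ethoxy group is bonded to it. C2 lies between N1 and an unlabelled ring carbon and bears one hydrogen; that unlabelled carbon, which also bears one hydrogen, links C2 to the third nitrogen. The alkyne has its triple bond between C7 and C9. C7 carries the furan ring, attached through the ring carbon next to the furan oxygen, and C9 is the terminal carbon with one hydrogen. Two bonds form between the partners: C6-C9 and C2-C7. Two bonds break in the triazine: C6-N3 and N1-C2. N1 and N3 depart as dinitrogen, and N1-N3 becomes its triple bond, while the C7-C9 triple bond becomes an aromatic ring bond. In the new pyridine ring, whose nitrogen is the third nitrogen of the triazine, C6 bears the ethoxy group, C2 and C9 each bear a hydrogen, and C7 bears the furan ring. Both barriers are electronic energies in the gas phase, counted from the separated molecules, on geometries from B3LYP-D3(BJ)/def2-SVP. This step's barrier reads 31.0 kcal/mol at B3LYP/def2-SVP and 22.2 kcal/mol at B3LYP-D3(BJ)/def2-SVP, a move by -8.8 kcal/mol. Of its class 296 steps are computed alike: for them that move has a median of -10.0 kcal/mol, and eight of ten lie between -11.9 kcal/mol and -8.5 kcal/mol: this step lies inside that span. An estimate for a next step of the class computed alike: its barrier at B3LYP/def2-SVP and the class's median on top, 1.9 kcal/mol either way, for the barrier at B3LYP-D3(BJ)/def2-SVP; eight of ten or more of the counted steps bear that out. With no median added, this step's two barriers, 31.0 kcal/mol and 22.2 kcal/mol, are 8.8 kcal/mol apart; with the median added the sum reads 21.0 kcal/mol and misses by 1.2 kcal/mol: within the allowance. This step is one of the 296 steps counted.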